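The problem: the reaction is `N[C:9](=O)[CH2:8][CH2:6]O>>O[CH:6]=[CH2:8].N[CH:9]=O`. How high is the barrier, and how long are C9-H6, C6-H6 and C9-C8 at the transition state? The convention for the answer is this: unless something else is named, an energy here is an electronic energy at ωB97X-D3/def2-TZVP in the gas phase, and a barrier is counted from the reactant as the data set optimised it. The energies at ωB97X-D3/def2-TZVP are those of the data set of Grambow, Pattanaik and Green; the set checked that the motion of the imaginary mode fits the bonds that change and reports no path followed down from the saddle point; bond orders, charges and any energy named at B3LYP-D3(BJ)/def2-SVP are ours, on the data set's geometries.

Which bonds change? The reactant `N[C:9](=O)[CH2:8][CH2:6]O` carries an amide group on C9, a methylene carbon C8 beside it, and a carbinol carbon C6 that holds the hydroxyl group and H6. The products are `[CH2:8]=[CH:6]O` and `N[CH:9]=O`. Between the two drawings C6-H6 breaks, C9-C8 breaks and C9-H6 forms. The bond C8-C6 rises to a double bond.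

What kind of transition state is this? The reacting atoms are H6, C6, C8 and C9, and they make a ring of four atoms. The hydrogen is handed from one end of a three-carbon chain to the other while the chain is cut at C9.

What would one expect for the barrier from the structures alone? The forecaster reasoned that a ring of four atoms is a tight frame for handing over a hydrogen. It reasoned that two sigma bonds would be largely broken at the saddle point, while the new pi bond and the new bond to hydrogen would be only partly made. The forecaster thought that the hydroxyl group and the amide nitrogen would each help somewhat, but that this help would not be enough. It also expected the reaction itself to cost energy, since a sigma bond between carbons would be traded for a pi bond. A very high barrier was therefore expected.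

How high is it? For this case the calculation gives a barrier of 94.4 kcal/mol in electronic energy at ωB97X-D3/def2-TZVP in the gas phase (above the reactant as the data set optimised it). Against that number, the blind forecast of 80.0 kcal/mol for the barrier in electronic energy at ωB97X-D3/def2-TZVP in the gas phase (above the reactant as the data set optimised it) came out 14.4 kcal/mol too low.

What of the two sides? The calculation gives a reaction energy of 23.8 kcal/mol in electronic energy at ωB97X-D3/def2-TZVP in the gas phase (between the two sides as the data set optimised them). For the way back it gives a 70.6 kcal/mol reverse barrier in electronic energy at ωB97X-D3/def2-TZVP in the gas phase (above the products as the data set optimised them together, as one complex).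

Where is the hydrogen at the saddle point? The forecaster expected H6 to sit roughly in the middle between C6 and C9, and it guessed a position slightly closer to C9. The forecaster argued that a carbonyl-bearing carbon should accept the hydrogen well, so that the breaking bond would be stretched somewhat beyond the forming one.

The geometry of the saddle point has lengths of 1.21 Å for C9-H6 and 1.72 Å for C6-H6 and 1.67 Å for C9-C8 at the transition state. For reference, the calculation gives C6-H6 at 1.10 Å in the reactant as the data set optimised it and C9-C8 at 1.52 Å. On the forming bond, the blind forecast of 1.38 Å for C9-H6 at the transition state came out 0.17 Å too long. On the breaking bond to hydrogen, the forecast of 1.48 Å for C6-H6 came out 0.24 Å too short.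

How far has each bond come? A word on the measures: bond orders are Wiberg bond orders in the IAO basis and charges are IAO charges, at B3LYP-D3(BJ)/def2-SVP on the data set's geometries. On the two bonds to hydrogen: C9-H6 has made 74% of its change in bond order at the transition state, and C6-H6 has made 81% of its change in bond order. On the bond between the carbons: C9-C8 has made 25% of its change in bond order. That bond is less far along than the forecaster expected when it guessed that both sigma bonds would be largely broken. The calculation also finds that at the transition state, C6-H6 is further along than C9-C8, and that at the transition state, C9-H6 is further along than C9-C8.

The answer: a barrier of 94.4 kcal/mol in electronic energy at ωB97X-D3/def2-TZVP in the gas phase (above the reactant as the data set optimised it); C9-H6 at 1.21 Å and C6-H6 at 1.72 Å and C9-C8 at 1.67 Å at the transition state.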